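Start with what sits at the reacting atoms in the drawing: `CC(C)(c1cc(F)cc(F)c1)[C:6]#[CH:9].Cl[B:5](Cl)[Cl:8]>>CC(C)(c1cc(F)cc(F)c1)/[C:6](=[CH:9]/[B:5](Cl)Cl)[Cl:8]`. As drawn, from left to right, this step is a haloboration of an alkyne, boron and the halogen adding to one side over four centres. What do you see at the alkyne? C9 is the end carbon of the triple bond and carries one hydrogen. C6, its partner, carries a carbon that holds two methyl groups and a benzene ring. That ring has two fluorine atoms, each meta to the point of attachment. And the other molecule? It is boron trichloride: B5 at the centre with three chlorine atoms, one of them labelled Cl8. Which bonds change? Two bonds form and one breaks. C9-B5 is a new bond, joining the end carbon of the alkyne to boron. C6-Cl8 is a new bond too, on the neighbouring carbon. B5-Cl8 breaks, and Cl8 passes from boron to C6. What becomes of C9-C6? You see a triple bond on the left and a double bond on the right. Now read the product at each end of that double bond. C9 has its hydrogen and B5, which has two chlorine atoms. C6 has Cl8 and the carbon with the two methyl groups. How do the two ends relate? As drawn, B5 and Cl8 stand on the same side of the double bond, and the hydrogen on C9 shares its side with the carbon bearing the methyl groups. The zero of every barrier is the separated molecules; the structures are the gas-phase ones throughout, and a solvent model is laid on them in single-point calculations; all barriers rest on electronic energies from B3LYP-D3(BJ)/def2-SVP. In the gas phase this step's barrier is 5.9 kcal/mol; in a conductor-like polarizable continuum model of toluene it is 2.9 kcal/mol, a shift of -3.0 kcal/mol with the change of medium. Taking the 87 counted steps of the class together, the barrier shifts by a median of -1.9 kcal/mol, in eight of ten steps by -3.0 kcal/mol to -0.9 kcal/mol; this step, itself counted, lies at the lower edge of that span. If a further step of this class is in question, take 1.9 kcal/mol off the value in the gas phase, and the result estimates that step's barrier in the conductor-like model of toluene, the margin being 1.1 kcal/mol (so far does the span reach from its median); no error of a continuum model is in that margin, only the spread of the shift; at 1.1 kcal/mol the margin is over half of the median's 1.9 kcal/mol: the rule says which way the barrier shifts rather than how far. This step's barrier by the rule is 5.9 kcal/mol less 1.9 kcal/mol, which is 4.0 kcal/mol, beside 2.9 kcal/mol computed in the conductor-like model of toluene, and that leaves 1.1 kcal/mol, inside the margin; without the 1.9 kcal/mol of the rule the gap is 3.0 kcal/mol.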